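A: The step is `c1cncc(-c2c[c:5]([O:11][CH2:1][CH:9]=[CH2:2])[cH:4][cH:10][cH:8]2)c1>>C1=C(c2cccnc2)[CH:8]=[CH:10][C@H:4]([CH2:2][CH:9]=[CH2:1])[C:5]1=[O:11]`. C4-C2 has to form and O11-C1 has to break: one bond forms and one breaks.

B: Where do those atoms stand in the reactant?

A: O11 is the ether oxygen on C5 of the benzene ring. It carries the allyl chain: C1 is the methylene on oxygen, then comes C9, then the terminal methylene C2. C4 is a ring carbon bearing hydrogen, bonded to C5.

B: C5 has two ortho positions. Which one takes the chain?

A: C4, the one para to the carbon that bears the pyridyl group. The other ortho carbon lies between C5 and that carbon.

B: Which end of the chain reaches C4?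

A: The other end from the one on oxygen. C2 is the alkene terminus in the reactant and the methylene on C4 in the product, and C1 is the new alkene terminus. So C1-C9 rises to a double bond and C9-C2 drops to a single bond.

B: And the benzene ring?

A: C5-O11 rises to a double bond, which makes C5 a ketone carbon. C4-C5 drops to a single bond. C4 keeps its hydrogen and gains the allyl chain, so it is a stereocentre in the product. C4-C10 drops to a single bond and C10-C8 rises to a double bond. The product is a ring ketone with two carbon-carbon double bonds, C10-C8 and the one between the pyridyl-bearing carbon and its unlabelled neighbour.

B: What do the reacting atoms look like at the saddle point?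

A: Six of the eight labelled atoms form a ring there, C4, C5, O11, C1, C9 and C2, in a chair. C10 and C8 stand outside it.

B: How high is the barrier to that chair?

A: Energies are electronic, at B3LYP-D3(BJ)/def2-SVP; the barrier is counted from the minimum at the reactant end of the path; each number in a solvent rests on single points at the gas-phase geometries and is set against the gas phase; 0.5 kcal/mol or less counts as about the same. The calculation gives a barrier of 34.1 kcal/mol in the gas phase for the step from the ether to the ring ketone.

B: The conductor-like model lowers the barrier by 1.6 kcal/mol in acetonitrile and lowers it by 0.9 kcal/mol in toluene. SMD lowers the barrier by 1.2 kcal/mol in acetonitrile and lowers it by 0.7 kcal/mol in toluene. The conductor-like model and SMD lie within 0.5 kcal/mol of each other in the barrier, for each solvent.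

A: The charges are IAO charges. The labelled atoms are the ring carbons C5, C4, C10 and C8, the ether oxygen O11 and the allyl carbons C1, C9 and C2, and at them C4-C2 forms, O11-C1 breaks, C5-O11 rises to a double bond, C1-C9 rises to a double bond, C10-C8 rises to a double bond, C4-C5 drops to a single bond, C9-C2 drops to a single bond and C4-C10 drops to a single bond. The labelled atoms bear 0.20 e more charge, whatever its sign, at the transition state than at the reactant end of the path. In every 100 steps computed alike whose labelled atoms bear over 0.10 e more charge, signs aside, at the transition state, acetonitrile in the conductor-like model lowers the barrier in 64, raises it in 16 and leaves it about the same in 20: this step belongs to the 64 with the lower barrier; in SMD acetonitrile lowers this step's barrier.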